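`O=[N+]([O-])c1cccc([C:8]#[N+:2][O-:4])c1.CC/[CH:9]=[CH:3]/C=O`

Make C8-C9 and O4-C3, take one bond out of C8-N2 and one out of C9-C3: that is the job in `O=[N+]([O-])c1cccc([C:8]#[N+:2][O-:4])c1.CC/[CH:9]=[CH:3]/C=O>>CC[C@H:9]1[C:8](c2cccc([N+](=O)[O-])c2)=[N:2][O:4][C@@H:3]1C=O`. As drawn, from left to right, this step is a 1,3-dipolar cycloaddition of a nitrile oxide to an alkene. Left side, first molecule: a benzene ring carrying a nitro group and, meta to it, the nitrile oxide group, with C8 attached to the ring, a triple bond from C8 to N2, and O4 on N2. As drawn, N2 has a formal plus charge and O4 a formal minus charge. Second molecule: a five-carbon aldehyde with a trans C9-C3 double bond. C3 carries the formyl group, C9 carries an ethyl group, and each of these two carbons also has one hydrogen. Right side: a single molecule. C8-C9 ties the ethyl-bearing carbon to the carbon end of the nitrile oxide, and O4-C3 ties the oxygen end to the formyl-bearing carbon, closing a five-membered ring of C8, N2, O4, C3 and C9. C9-C3 drops to a single bond. C8-N2 is a double bond in the product, and the formal charges on N2 and O4 are gone. C8 has the nitrophenyl ring as its substituent and carries no hydrogen. C9 and C3 each end up with four different groups, and the drawing gives each a defined configuration.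

The comparison is of electronic energies in the gas phase; reaction energies are differences between the separate, relaxed molecules of the two sides; both levels are run on one set of geometries, from B3LYP-D3(BJ)/def2-SVP. The reaction energy of this step is -39.5 kcal/mol at B3LYP-D3(BJ)/def2-SVP, -47.3 kcal/mol at ωB97M-V/def2-TZVP, a shift of -7.8 kcal/mol. Within the class, over 1,539 counted steps, shifts run from -9.6 kcal/mol to -5.8 kcal/mol in eight cases of ten, with a median of -7.2 kcal/mol; this step is among those counted and lies inside that span. With a further step of this class in hand, the estimate of the reaction energy at ωB97M-V/def2-TZVP is the value at B3LYP-D3(BJ)/def2-SVP less 7.2 kcal/mol, give or take 2.4 kcal/mol, as far as that span reaches from the median; the margin tells how well the one level can stand in for the other in this class, not how accurate either is. For this step the rule yields -39.5 kcal/mol less 7.2 kcal/mol, that is -46.7 kcal/mol, where ωB97M-V/def2-TZVP gives -47.3 kcal/mol; the two values lie 0.6 kcal/mol apart, inside the margin.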